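`Cl[C:7]#[N+:1][O-:4].CO[C@H](C)[CH:3]=[O:8]`

Two bonds have to be made: C7-O8 and O4-C3. On the left C7-N1 is a triple bond and O8-C3 a double bond; on the right C7-N1 is a double bond and O8-C3 a single bond. The reaction as drawn is `Cl[C:7]#[N+:1][O-:4].CO[C@H](C)[CH:3]=[O:8]>>CO[C@H](C)[C@@H:3]1[O:4][N:1]=[C:7](Cl)[O:8]1`.

On the left, C7 carries the chlorine, N1 bears the positive formal charge and O4 the negative one. The chain C7, N1, O4 holds three atoms. In the aldehyde, C3 carries a hydrogen and the side chain with the methoxy group, and O8 is bonded to C3 alone. The pair C3, O8 is the other partner's share. C7 has to take O8 as a new neighbour and C3 has to take O4, and this closes a five-membered ring of C3, O4, N1, C7 and O8. The chlorine stays on C7 in the drawing, and C3 keeps its hydrogen.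

The step drawn here, read from left to right, is a 1,3-dipolar cycloaddition of a nitrile oxide to a carbonyl group.

The structures leave three things open: where the transition state comes, how high it stands, and what the two new bonds look like as the path goes on. Two conventions are needed for the answers. By bond order is meant the Wiberg bond order in the IAO basis, by charge the IAO charge. The level is B3LYP-D3(BJ)/def2-SVP in the gas phase and the energies are given in electronic energy, unless something else is named; a barrier is counted from the complex of the two partners. Along the path the bonds change in one stage.

Where, between the two ends, does the transition state come? The transition state comes at 38% of the stretch of the path in which the bonds change.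

How high does that transition state stand? The calculation has a barrier of 13.3 kcal/mol in electronic energy above the complex of the two partners at B3LYP-D3(BJ)/def2-SVP in the gas phase. Beside it stands a barrier of 14.4 kcal/mol in electronic energy above the complex of the two partners at ωB97M-V/def2-TZVP//B3LYP-D3(BJ)/def2-SVP in the gas phase.

How far have the bond changes come by that point? Judged by how far the bond changes have come at the transition state, 28% on average (under 40% early, over 60% late), the transition state is early; the per cent of the stretch says where it lies on the way, which is another measure.

Beyond the transition state, how do C7-O8 and O4-C3 stand? 48% into the stretch of the path in which the bonds change, the electronic energy at B3LYP-D3(BJ)/def2-SVP in the gas phase stands at 12.0 kcal/mol above the complex of the two partners; C7-O8 is 1.87 Å long (bond order 0.42), O4-C3 is 2.08 Å long (0.38).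

And how do C7-O8 and O4-C3 stand at the close of the stretch in which the bonds change? 99% into that stretch the energy stands at -28.4 kcal/mol; C7-O8 is 1.38 Å long (bond order 1.01), O4-C3 is 1.55 Å long (0.87).

At 99% of that stretch the path is not yet at its end: the energy there lies 6.5 kcal/mol above the minimum at the product end of the path. The whole step has a reaction energy in electronic energy between the minima at the two ends of the path at B3LYP-D3(BJ)/def2-SVP in the gas phase that comes to -34.9 kcal/mol. On the same geometries the more reliable ωB97M-V/def2-TZVP gives this step a reaction energy of -43.8 kcal/mol.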